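Three bonds to track in `C[Si](C)(C)C[CH2:1][CH2:8][Se@:5](C)=[O:7]>>C[Se:5][OH:7].C[Si](C)(C)C[CH:1]=[CH2:8]`: H1-O7 forms, H1-C1 breaks, C8-Se5 breaks. The step drawn here, read from left to right, is a selenoxide syn elimination.

Reading the drawing. In `C[Se@:5](=[O:7])[CH2:8][CH2:1]C[Si](C)(C)C`, Se5 carries a methyl group, the doubly bonded O7 and the methylene carbon C8. C8 is joined to C1, and C1 holds H1, one other hydrogen and a second methylene, which links it to the silicon with its three methyl groups. H1 sits on C1, O7 sits on Se5, and C8 lies between C1 and Se5, so H1 has to cross from C1 to O7, and Se5 has to come off C8.

The drawn products say where everything ends up. `C[Se:5][OH:7]` keeps the methyl group and O7 on Se5, Se5-O7 drops to a single bond, and O7 now bears the former H1. `[CH2:8]=[CH:1]C[Si](C)(C)C` keeps the silicon chain on C1, and C1-C8 rises to a double bond. The silicon and its three methyl groups are drawn alike on both sides of the arrow.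

So the drawing gives the atoms to watch: C1, C8, Se5, O7 and H1. What it leaves open is the route between the two sides, and that takes numbers. Ground rules for those numbers. The level is B3LYP-D3(BJ)/def2-SVP in the gas phase and the energies are given in electronic energy, unless something else is named; a barrier is counted from the minimum at the reactant end of the path. The bond orders are of Wiberg's kind, in the IAO basis.

The two bonds at H1 come up next, H1-C1 on the way out and H1-O7 on the way in. Do they change together or one after the other? Along the path H1-C1 and H1-O7 change together.

Now the walk from the reactant end. On the climb, look at H1 between C1 and O7, and at the distance from C8 to Se5: at 27% of the stretch of the path in which the bonds change the electronic energy at B3LYP-D3(BJ)/def2-SVP in the gas phase is 11.7 kcal/mol above the minimum at the reactant end of the path, with H1-O7 at 1.72 Å (bond order 0.12), H1-C1 at 1.13 Å (0.81), C8-Se5 at 2.35 Å (0.69).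

Keep H1 and Se5 in view for the top of the climb. Where does the transition state lie? The transition state comes at 49% of the stretch of the path in which the bonds change. How high is it? The climb to that saddle point comes out as a barrier of 18.7 kcal/mol in electronic energy above the minimum at the reactant end of the path at B3LYP-D3(BJ)/def2-SVP in the gas phase. Beside it stands a barrier of 27.5 kcal/mol in electronic energy above the minimum at the reactant end of the path at ωB97M-V/def2-TZVP//B3LYP-D3(BJ)/def2-SVP in the gas phase.

How far have the three bonds come by then? The three forming and breaking bonds have made 47% of their change in bond order at the transition state, on average: by that measure (under 40% early, over 60% late) it is central; where it lies on the way, in per cent of the stretch, is another measure.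

Just past the saddle point, look at H1-O7, H1-C1 and C8-Se5 again: at 51% of the stretch of the path in which the bonds change the electronic energy at B3LYP-D3(BJ)/def2-SVP in the gas phase is 18.5 kcal/mol above the minimum at the reactant end of the path, with H1-O7 at 1.26 Å (bond order 0.44), H1-C1 at 1.36 Å (0.44), C8-Se5 at 2.51 Å (0.42). At 51% of that stretch the path is not yet at its end: the energy there lies 26.2 kcal/mol above the minimum at the product end of the path. The step has a -7.7 kcal/mol reaction energy in electronic energy between the minima at the two ends of the path at B3LYP-D3(BJ)/def2-SVP in the gas phase.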